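What could be seen before any number existed? The forecaster had the drawn structures, the two bonds that change, and the method and medium of the calculation to come. It had no energy, no length and no charge. The reaction as drawn is `[OH-:4].CC[S@+:9](C)[CH3:8]>>[OH:4][CH3:8].CC[S:9]C`. An anionic oxygen, O4, meets a sulfonium cation whose sulfur, S9, carries two methyl groups and one ethyl group. The bond O4-C8 forms, and the bond C8-S9 breaks. The products, `CO` and `CCSC`, bear no formal charge.

What did the forecaster make of this? The forecaster reasoned that the leaving sulfide departs while a positive charge is quenched, so that the displacement should be an easy one for a substitution at carbon. It thought the small, strong nucleophile would help in the same direction. Against this the forecaster argued that the continuum should stabilise the anion and that bringing two molecules together should cost some free energy. From that balance it guessed its barrier. For the geometry the forecaster pictured oxygen and sulfur on one axis through the methyl carbon. The forecaster reasoned that a strongly downhill step with a good leaving group should have an early transition state. The breaking bond was expected to be stretched only somewhat, and the forming bond was expected to be still long.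

Before anything can be checked, the names must be fixed: partner A is `[OH-:4]`, which bears O4, and partner B is `CC[S+:9](C)[CH3:8]`, which bears C8 and S9.

The geometry comes ahead of the energy. How long is the new contact at the saddle point? The optimised structure has O4-C8 at 2.16 Å at the transition state, against O4-C8 at 1.42 Å at the product end of the path. On that distance, the blind forecast of 2.20 Å for O4-C8 at the transition state came out 0.04 Å too long, which counts as a hit. And the bond that is given up? It begins with C8-S9 at 1.81 Å at the reactant end of the path, and at the saddle point the calculation finds C8-S9 at 2.18 Å at the transition state. The forecast of 2.20 Å for C8-S9 came out 0.02 Å too long, which counts as a hit. Are the three atoms really in line? The saddle point shows an angle O4-C8-S9 of 177° at the transition state.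

Lengths alone do not say how much bonding has changed hands, and for that a definition is needed: by bond order is meant the Wiberg bond order in the IAO basis, by charge the IAO charge, at B3LYP-D3(BJ)/ma-def2-SVP (with p functions on hydrogen). Computed in this way, the structure carries a bond order of 0.33 for O4-C8 at the transition state and a bond order of 0.59 for C8-S9. Expressed as progress, O4-C8 has made 34% of its change in bond order, and C8-S9 has made 40% of its change in bond order. A single figure for both is also available: on average the two forming and breaking bonds stand at 37% of their change in bond order. Does the path show any pause between the two events? In the calculation, along the path the bonds change in one stage. How much charge has crossed over by then? The analysis says that partner A has given up 0.27 e of charge at the transition state. Where the saddle point lies on the way is now answerable: the blind forecast that the transition state would be early holds: the saddle point is early.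

Only the energy remains, and an energy means nothing until its convention is stated. Throughout, barriers are counted from the separated molecules; the geometries were optimised in that medium too; unless something else is named they are given in free energy (low modes after Grimme, 1 M), in a conductor-like polarizable continuum model of acetonitrile, at ωB97M-V/def2-TZVP//B3LYP-D3(BJ)/ma-def2-SVP (with p functions on hydrogen). What does it cost to bring each partner into its shape at the saddle point, and what do they get back from each other? The decomposition reports that the 0.0 kcal/mol of electronic energy to distort partner A, the 18.0 kcal/mol of electronic energy to distort partner B and the electronic interaction energy of -8.5 kcal/mol between them add up to the barrier of 9.5 kcal/mol in electronic energy above the separated molecules at B3LYP-D3(BJ)/ma-def2-SVP (with p functions on hydrogen) in a conductor-like polarizable continuum model of acetonitrile. What lies at the end of the path? The products are reached with a reaction energy of -44.6 kcal/mol in free energy (low modes after Grimme, 1 M) between the separate, relaxed molecules of the two sides at ωB97M-V/def2-TZVP//B3LYP-D3(BJ)/ma-def2-SVP (with p functions on hydrogen) in a conductor-like polarizable continuum model of acetonitrile. And the height that the forecaster had to name? The step has a barrier of 14.6 kcal/mol in free energy (low modes after Grimme, 1 M) above the separated molecules at ωB97M-V/def2-TZVP//B3LYP-D3(BJ)/ma-def2-SVP (with p functions on hydrogen) in a conductor-like polarizable continuum model of acetonitrile. Concerning this height, the blind forecast of 12.0 kcal/mol for the barrier in free energy (low modes after Grimme, 1 M) above the separated molecules at ωB97M-V/def2-TZVP//B3LYP-D3(BJ)/ma-def2-SVP (with p functions on hydrogen) in a conductor-like polarizable continuum model of acetonitrile came out 2.6 kcal/mol too low.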